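I start from the drawing: `CC(=O)N(C)C[CH2:4][C:5](=O)[N:7]=[N+:8]=[N-:9]>>CC(=O)N(C)C[CH2:4][N:7]=[C:5]=O.[N:8]#[N:9]`.

C4-N7 has to form. C4-C5 has to break, and so does N7-N8. C5-N7 rises to a double bond, and N8-N9 ends as a triple bond in the departing dinitrogen. So C4 moves from C5 over to N7, and C5 is left with two double bonds, one to oxygen and one to N7. The amide group at the other end of the chain keeps its bonds as drawn. I set it aside.

The step drawn here, read from left to right, is a Curtius rearrangement.

The saddle point and the minima on both sides were optimised at B3LYP-D3(BJ)/def2-SVP in the gas phase. Every other level I take up here is a single point on those same structures. Three things are open. How high is the barrier? How much energy separates the two sides? How far do these numbers differ from level to level?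

I need a reference. Unless something else is named, an energy here is an electronic energy at B3LYP-D3(BJ)/def2-SVP in the gas phase, and a barrier is counted from the reactant at its lowest located minimum. The calculation gives a barrier in electronic energy above the reactant at its lowest located minimum at B3LYP-D3(BJ)/def2-SVP in the gas phase that comes to 36.5 kcal/mol. For the two sides I write down a reaction energy in electronic energy between the separate, relaxed molecules of the two sides at B3LYP-D3(BJ)/def2-SVP in the gas phase that comes to -43.6 kcal/mol. Those are my two reference values, and I hold on to them.

Now I keep the basis set and swap the functional, which brings me to PBE0-D3(BJ)/def2-SVP. What happens to the barrier? I note a barrier in electronic energy above the reactant at its lowest located minimum at PBE0-D3(BJ)/def2-SVP//B3LYP-D3(BJ)/def2-SVP in the gas phase that comes to 42.0 kcal/mol. The two sides are separated by a reaction energy in electronic energy between the separate, relaxed molecules of the two sides at PBE0-D3(BJ)/def2-SVP//B3LYP-D3(BJ)/def2-SVP in the gas phase that comes to -38.9 kcal/mol. In electronic energy in the gas phase, the change from B3LYP-D3(BJ)/def2-SVP to PBE0-D3(BJ)/def2-SVP//B3LYP-D3(BJ)/def2-SVP raises the barrier, counted from the reactant at its lowest located minimum, by 5.5 kcal/mol.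

Next I turn it round: the functional of the reference stays and the basis set changes, which gives B3LYP-D3(BJ)/def2-TZVP. What is the barrier now? I write down a barrier in electronic energy above the reactant at its lowest located minimum at B3LYP-D3(BJ)/def2-TZVP//B3LYP-D3(BJ)/def2-SVP in the gas phase that comes to 31.2 kcal/mol. The two sides come to a reaction energy in electronic energy between the separate, relaxed molecules of the two sides at B3LYP-D3(BJ)/def2-TZVP//B3LYP-D3(BJ)/def2-SVP in the gas phase that comes to -48.2 kcal/mol. In electronic energy in the gas phase, the change from B3LYP-D3(BJ)/def2-SVP to B3LYP-D3(BJ)/def2-TZVP//B3LYP-D3(BJ)/def2-SVP lowers the barrier, counted from the reactant at its lowest located minimum, by 5.3 kcal/mol.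

Two levels remain, and they share a basis set. I take the first of them next. What does it give for the same saddle point? The answer is a barrier in electronic energy above the reactant at its lowest located minimum at B3LYP/6-31G(d)//B3LYP-D3(BJ)/def2-SVP in the gas phase that comes to 32.4 kcal/mol. For the two sides I have a reaction energy in electronic energy between the separate, relaxed molecules of the two sides at B3LYP/6-31G(d)//B3LYP-D3(BJ)/def2-SVP in the gas phase that comes to -46.0 kcal/mol. In electronic energy in the gas phase, the change from B3LYP-D3(BJ)/def2-SVP to B3LYP/6-31G(d)//B3LYP-D3(BJ)/def2-SVP lowers the barrier, counted from the reactant at its lowest located minimum, by 4.2 kcal/mol.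

Then comes the final one. Same structures, same three questions. The saddle point now stands at a barrier in electronic energy above the reactant at its lowest located minimum at M06-2X/6-31G(d)//B3LYP-D3(BJ)/def2-SVP in the gas phase that comes to 33.6 kcal/mol. Between the two sides I find a reaction energy in electronic energy between the separate, relaxed molecules of the two sides at M06-2X/6-31G(d)//B3LYP-D3(BJ)/def2-SVP in the gas phase that comes to -49.2 kcal/mol. In electronic energy in the gas phase, the change from B3LYP-D3(BJ)/def2-SVP to M06-2X/6-31G(d)//B3LYP-D3(BJ)/def2-SVP lowers the barrier, counted from the reactant at its lowest located minimum, by 2.9 kcal/mol.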